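At the reactant end of the path stands a single molecule, `N[C:9](=O)[CH2:6][CH:2](O)[OH:4]`. The amide carbon C9 carries an amino group and a carbonyl oxygen and is joined to the methylene carbon C6. C6 is joined in turn to C2, a carbon that bears two hydroxyl groups, one of them with the oxygen O4. The products are `O[CH:2]=[CH2:6]` and `N[C:9](=O)[OH:4]`. Comparing the two sides of the equation gives the list of bonds that must change. C9-O4 forms, and with it the hydroxyl group passes from C2 to the amide carbon. C6-C9 breaks, which sets the amide carbon free from the carbon chain. C2-O4 breaks, which releases the migrating hydroxyl group from its old carbon. C2-C6 rises to a double bond, giving the enol product. The four reacting atoms C2, O4, C9 and C6 are linked one to the next by these four bonds, so they close a ring of four atoms at the transition state.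

The drawn structures leave several matters open. How high is the barrier of such an exchange through a ring of four atoms? Where on the path does the transition state lie? Do the two breaking bonds give way side by side, or one after the other?

Two conventions are needed to follow the path. For the bonds, bond orders are Wiberg bond orders in the IAO basis and charges are IAO charges. For the energies, barriers are counted from the minimum at the reactant end of the path; unless something else is named they are given in electronic energy, in the gas phase, at B3LYP-D3(BJ)/def2-SVP.

The place to start looking is the distance between O4 and C9, set against the two bonds that still hold the skeleton in its drawn form. In the calculation, at 1% of the stretch of the path in which the bonds change the electronic energy at B3LYP-D3(BJ)/def2-SVP in the gas phase is 18.2 kcal/mol above the minimum at the reactant end of the path, with C9-O4 at 2.24 Å (bond order 0.04), C6-C9 at 1.54 Å (0.94), C2-O4 at 1.45 Å (0.92).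

The next thing to look at is the four-membered ring at the top of the profile, where O4 stands between its old partner C2 and its new partner C9, and where C9 stands between C6 and O4. The computed path shows that at 63% of that stretch the energy is 74.9 kcal/mol, with C9-O4 at 1.64 Å (bond order 0.60), C6-C9 at 1.80 Å (0.58), C2-O4 at 2.08 Å (0.26).

This point is the saddle point of the path. The transition state comes at 63% of the stretch of the path in which the bonds change. As for its character, judged by how far the bond changes have come, the transition state is central.

The question of sequence concerns the two bonds that break, one at each end of the carbon chain. Here along the path C6-C9 lags behind C2-O4. The same pair can be compared at the saddle point itself, where the optimised structure indicates that at the transition state, C2-O4 is further along than C6-C9.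

What remains is the height of the climb. The geometry's own level yields a barrier in electronic energy above the minimum at the reactant end of the path at B3LYP-D3(BJ)/def2-SVP in the gas phase that comes to 74.9 kcal/mol. A single-point energy on the same structures gives a barrier in electronic energy above the minimum at the reactant end of the path at ωB97M-V/def2-TZVP//B3LYP-D3(BJ)/def2-SVP in the gas phase that comes to 75.8 kcal/mol.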